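Bonds to make and break in `CC/[CH:3]=[N+:2](\C)[CH2-:6].C[C:9]#[C:7]Br>>CC[C@H:3]1[N:2](C)[CH2:6][C:9](C)=[C:7]1Br`: C3-C7 and C6-C9 are the two new ones, and no bond breaks outright. As drawn, from left to right, this step is a 1,3-dipolar cycloaddition of an azomethine ylide to an alkyne.

Going through the partners atom by atom. The azomethine ylide `[CH2-:6]/[N+:2](C)=[CH:3]/CC` has a chain of three reacting atoms: C3, N2, C6. C3 carries an ethyl group and one hydrogen and is double-bonded to N2. N2 carries a methyl group and the formal positive charge. C6 is a methylene end with the formal negative charge, singly bonded to N2. The alkyne `C[C:9]#[C:7]Br` has two different ends on its triple bond: C7 carries bromine and C9 carries a methyl group.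

Note the pairing as drawn, for later use: C3, the ethyl-bearing end of the ylide, bonds to C7, the bromine-bearing carbon, and C6, the methylene end, bonds to C9, the methyl-bearing carbon. C3-N2 drops to a single bond, and C7-C9 drops to a double bond. At the saddle point the reacting atoms N2, C3, C6, C7 and C9 form a ring of five atoms.

What is new in the product `CC[C@@H:3]1[C:7](Br)=[C:9](C)[CH2:6][N:2]1C`: a ring of five atoms closed by C3-C7 and C6-C9, with the double bond C7-C9 inside it. C3 is now a stereocentre bearing the ethyl group and its hydrogen, and N2 is a neutral ring nitrogen with its methyl group; the formal charges are gone.

Counted from the complex of the two partners: electronic energies, gas phase, geometries from B3LYP-D3(BJ)/def2-SVP throughout. Counted from the separated molecules this step's barrier at B3LYP-D3(BJ)/def2-SVP is negative, -4.0 kcal/mol: the two first bind to a complex 5.5 kcal/mol below them, and the saddle point still lies below where they started; so the barriers here count from that complex. The depth of the complex is no sharp number here: in a double-zeta basis close partners borrow each other's basis functions, and that lowers both the complex and the transition state by a few kcal/mol against the separated molecules. +0.7 kcal/mol: by so much this step's barrier moves from B3LYP-D3(BJ)/def2-SVP, 1.5 kcal/mol, to B3LYP-D3(BJ)/def2-TZVP, 2.2 kcal/mol. The 137 steps of its class computed alike show +0.9 kcal/mol in the median for that change, eight of ten between +0.2 kcal/mol and +1.4 kcal/mol: this step lies inside that span. Add the class's median to a barrier at B3LYP-D3(BJ)/def2-SVP: in eight of ten or more of these steps the sum lay within 0.7 kcal/mol of the barrier at B3LYP-D3(BJ)/def2-TZVP; on a next step of the class allow for as much. For this step too the sum came within the allowance: 2.4 kcal/mol, 0.2 kcal/mol from its barrier at B3LYP-D3(BJ)/def2-TZVP; with nothing added the two barriers lie 0.7 kcal/mol apart; this step is itself among the 137 steps counted.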